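In `C[N-:7][N+:9]#[C:6]c1c(F)c(F)c(F)c(F)c1F.COC(=O)[C:1]#[N:2]>>COC(=O)[c:1]1[n:7](C)[n:9][c:6](-c2c(F)c(F)c(F)c(F)c2F)[n:2]1` the bonds to make are C6-N2 and N7-C1, and the triple bonds C6-N9 and N2-C1 have to become double bonds. As drawn, from left to right, this step is a 1,3-dipolar cycloaddition of a nitrile imine to a cyano group.

On the left stand two molecules. One is the nitrile imine, a chain of C6, N9 and N7, drawn with a formal plus charge on N9 and a formal minus charge on N7. N7 carries a methyl group. C6 carries a pentafluorophenyl group, a benzene ring with a fluorine on each of its five free positions. The other molecule is methyl cyanoformate. Its cyano group is made up of C1 and N2, and C1 is bonded to the carbonyl carbon of a methyl ester. N2 has no further substituent.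

On the right stands a single molecule, a triazole with no formal charges. Its five-membered ring holds three nitrogens and two carbons, in the order C1, N7, N9, C6, N2. The new bond C6-N2 joins the carbon that bears the pentafluorophenyl group to the cyano nitrogen. The new bond N7-C1 joins the nitrogen that bears the methyl group to the cyano carbon. The methyl group and the ester now stand on neighbouring ring atoms, and the pentafluorophenyl group stands on the ring carbon between two nitrogens. No pair of atoms bonded on the left has come apart on the right.

Electronic energies in the gas phase are used throughout; a reaction energy is the difference between the separate, relaxed molecules of the two sides; the two levels differ in how the energy is computed, not in the structures: the geometries are those of B3LYP-D3(BJ)/def2-SVP. For this step the calculation gives a reaction energy of -84.5 kcal/mol at B3LYP/def2-SVP and of -90.4 kcal/mol at B3LYP-D3(BJ)/def2-SVP: a shift of -5.9 kcal/mol. Over 76 counted steps of this class, the median shift is -6.4 kcal/mol and eight of ten fall between -7.6 kcal/mol and -4.6 kcal/mol; among those counted, this step lies inside that span. On a further step of the class, take 6.4 kcal/mol off the value at B3LYP/def2-SVP, and the result estimates that step's reaction energy at B3LYP-D3(BJ)/def2-SVP, with a margin of 1.8 kcal/mol, as far as that span reaches from the median; such a margin covers the move from one level to the other and says nothing of the error left at the second. For this step the rule yields -84.5 kcal/mol less 6.4 kcal/mol, that is -90.9 kcal/mol; at B3LYP-D3(BJ)/def2-SVP the calculation gives -90.4 kcal/mol; the two values lie 0.5 kcal/mol apart, inside the margin; if the 6.4 kcal/mol is left out, the gap comes to 5.9 kcal/mol.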